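A: The forecaster's first thought on seeing `C[C:1](C)=[N:4][CH2:6][N:9](C)C` and `[CH2:6]=[N:4][C:1](C)(C)[N:9](C)C` was that the dimethylamino group should simply walk across the imine unit.
B: Spell out the bonds for me.
A: C6-N9 breaks. N9-C1 forms. In the drawings C1-N4 drops to a single bond, and C6-N4 rises to a double bond.
B: And the atoms involved close on themselves?
A: Yes. C1, N4, C6 and N9 are the reacting atoms, and they make a ring of four atoms at the transition state.
B: What did the forecaster make of that ring?
A: The forecaster pictured N9 bridging the two carbons. It reasoned that the lone pair on N9 should attack C1 as an internal nucleophile, while the link to C6 would loosen and N4 would take up electron density.
B: A polar picture, then?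
A: The forecaster thought that charge would separate across the ring. It reasoned that the gas phase would offer nothing to steady such charges, so the constrained four-centre route should be costly. On the barrier it therefore expected a high value.
B: And the geometry?
A: The forecaster judged that the shift should look nearly symmetric. It expected the two partial bonds to be of equal length, and it expected a central transition state.
B: Good. Start with the geometry, then. Where does the migrating nitrogen begin and end?
A: The optimised structures show a C6-N9 distance of 1.46 Å at the reactant end of the path and an N9-C1 distance of 1.48 Å at the product end of the path.
B: And at the saddle point, the new bond?
A: There the calculation finds an N9-C1 distance of 1.66 Å at the transition state. On this distance, the forecast of 2.05 Å for N9-C1 came out 0.39 Å too long.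
B: The bond being given up?
A: The same structure has a C6-N9 distance of 1.73 Å. The forecast of 2.05 Å for C6-N9 came out 0.32 Å too long.
B: How far have the two bonds come? Define your measure.
A: A word on terms: by bond order is meant the Wiberg bond order in the IAO basis, by charge the IAO charge, at B3LYP-D3(BJ)/def2-SVP. In that measure N9-C1 stands at 78% of its change in bond order at the transition state, and C6-N9 stands at 33% of its change in bond order.
B: And averaged?
A: Computed over both, the two forming and breaking bonds have made 56% of their change in bond order on average. As to where the saddle point lies on the path, the blind forecast that the transition state would be central holds: the transition state is central.
B: Does N9 change its charge on the way?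
A: The nitrogen carries -0.24 e on N9 at the reactant end of the path and -0.09 e on N9 at the transition state.
B: Now the energy. State the convention.
A: For the energies, what follows is electronic energy at ωB97M-V/def2-TZVP on geometries from B3LYP-D3(BJ)/def2-SVP in the gas phase wherever nothing else is named, with each barrier counted from the minimum at the reactant end of the path.
B: How high is the climb?
A: The four-membered saddle point costs a 55.8 kcal/mol barrier in electronic energy above the minimum at the reactant end of the path at ωB97M-V/def2-TZVP//B3LYP-D3(BJ)/def2-SVP in the gas phase.
B: And set against that?
A: The blind forecast of 40.0 kcal/mol for the barrier in electronic energy above the minimum at the reactant end of the path at ωB97M-V/def2-TZVP//B3LYP-D3(BJ)/def2-SVP in the gas phase came out 15.8 kcal/mol too low.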